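What sits on the reacting atoms? The step as drawn is `CCC(=O)/[C:5](=[CH:1]\COC[CH:4]=[CH2:7])[CH:3]=[CH2:6]>>CCC(=O)[C:5]1=[CH:3][CH2:6][CH2:7][C@H:4]2COC[C@H:1]21`. C5 carries the propanoyl ketone and stands next to both C1 and C3. C1 bears the chain of methylene, oxygen and methylene that runs to C4, and C4 is doubly bonded to the terminal carbon C7. C3 and C6 form a vinyl group on C5.

As drawn, from left to right, this step is an intramolecular Diels-Alder reaction.

Which bonds must change? C1-C4 and C6-C7 form. C5-C3 rises to a double bond, and C1-C5, C3-C6 and C4-C7 each drop to a single bond. The product as drawn holds a six-membered carbon ring fused to a five-membered ring with the oxygen in it. The ring fusion at the saddle point is cis.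

What height should the climb have? The forecaster reasoned that the ketone on C5 would withdraw electron density from the diene. It thought the unactivated terminal alkene would leave the electronic match only modest. It expected the extended diene of the reactant minimum to pay for reaching the folded s-cis arrangement. It also expected the short tether to push the alkene off the ideal parallel approach. The forecaster concluded that the barrier should lie somewhat above that of the parent cycloaddition.

And the energy released? The forecaster reasoned that two pi bonds becoming two sigma bonds would pay strongly. It thought the cis-fused bicycle would give some of that back, with the ketone conjugation only partly preserved. It expected a downhill value short of the maximum.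

Before any number, one thing has to be known. The setting, unless another is named: electronic energy, ωB97M-V/def2-TZVP//B3LYP-D3(BJ)/def2-SVP, the gas phase, with a barrier measured from the reactant at its lowest located minimum.

How high is the saddle point, then? The calculation finds a barrier of 24.5 kcal/mol above the reactant at its lowest located minimum, in electronic energy at ωB97M-V/def2-TZVP//B3LYP-D3(BJ)/def2-SVP in the gas phase. The blind forecast of 27.0 kcal/mol for the barrier in electronic energy above the reactant at its lowest located minimum at ωB97M-V/def2-TZVP//B3LYP-D3(BJ)/def2-SVP in the gas phase proved 2.5 kcal/mol too high.

Does the figure depend on the level? With the saddle point and the minima on both sides kept as optimised at B3LYP-D3(BJ)/def2-SVP, the barrier in electronic energy above the reactant at its lowest located minimum in the gas phase comes to 19.2 kcal/mol at B3LYP-D3(BJ)/def2-SVP, 18.5 kcal/mol at B3LYP-D3(BJ)/6-31G(d), 21.4 kcal/mol at B3LYP-D3(BJ)/def2-TZVP, 23.3 kcal/mol at ωB97X-D/def2-SVP and 24.5 kcal/mol at ωB97M-V/def2-TZVP. Begin with the basis set: in electronic energy in the gas phase, the change from B3LYP-D3(BJ)/def2-SVP to B3LYP-D3(BJ)/6-31G(d)//B3LYP-D3(BJ)/def2-SVP moves the barrier, counted from the reactant at its lowest located minimum, by 0.7 kcal/mol: the two values count as about the same. A second basis gives another case: in electronic energy in the gas phase, the change from B3LYP-D3(BJ)/def2-SVP to B3LYP-D3(BJ)/def2-TZVP//B3LYP-D3(BJ)/def2-SVP raises the barrier, counted from the reactant at its lowest located minimum, by 2.2 kcal/mol. A change of functional remains: in electronic energy in the gas phase, the change from B3LYP-D3(BJ)/def2-SVP to ωB97X-D/def2-SVP//B3LYP-D3(BJ)/def2-SVP raises the barrier, counted from the reactant at its lowest located minimum, by 4.1 kcal/mol.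

Where does the step lead? The path ends with a reaction energy that comes to -49.7 kcal/mol between the minima at the two ends of the path, in electronic energy at ωB97M-V/def2-TZVP//B3LYP-D3(BJ)/def2-SVP in the gas phase. The level of the geometries gives a reaction energy that comes to -47.7 kcal/mol between the minima at the two ends of the path, in electronic energy at B3LYP-D3(BJ)/def2-SVP in the gas phase. The step also has a reaction energy that comes to -47.0 kcal/mol between the reactant and the product, each at its lowest located minimum, in electronic energy at ωB97M-V/def2-TZVP//B3LYP-D3(BJ)/def2-SVP in the gas phase. The blind forecast of -36.0 kcal/mol for the reaction energy in electronic energy between the reactant and the product, each at its lowest located minimum at ωB97M-V/def2-TZVP//B3LYP-D3(BJ)/def2-SVP in the gas phase proved 11.0 kcal/mol too high.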